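Start with what the forecaster could see, and what was kept from it. It had the two drawn structures, `[H]/N=C(\C)C(C)C(C)=O` on one side and `[H]/N=C(\C)O/C(C)=C\C` on the other, the list of bonds that change, and the method that the calculation uses. It had no energy, no length and no bond order. You are in the same position for a moment, so look at the labelled reaction with me: `[H]/N=[C:9](\C)[CH:5](C)[C:6](C)=[O:8]>>[H]/N=[C:9](\C)[O:8]/[C:6](C)=[CH:5]\C`.

What happens to the skeleton? C9 is the imine carbon, and in the reactant it is joined to C5, the saturated carbon that carries a methyl group. C5 is joined to the ketone carbon C6, and C6 carries the oxygen O8. In the product C9 sits on O8. So C9-O8 forms and C9-C5 breaks. C6-C5 rises to a double bond, and C6-O8 drops to a single bond. Which atoms take part? C9, C5, C6 and O8, and the reacting atoms form a ring of four atoms at the transition state.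

How did the forecaster go on from there? The forecaster pictured a lone pair of the oxygen adding to the imine carbon, and it reasoned that the electron pair of the breaking bond would shift toward C6 as this goes on. It expected a ring so small, made of partial bonds only, to cost energy. The forecaster argued that the migrating carbon would have to keep partial bonds to two atoms at once, so the barrier should be a costly one. The forecaster judged the bonds given up and the bonds won to be roughly balanced in energy, so the transition state should lie near the middle of the path. It expected the breaking bond to be stretched there, and it expected the forming bond to be engaged yet still beyond the length of a normal single bond.

Now to the calculation, and geometry comes before energy. Where do the two bonds begin and end? The optimised minima have C9-C5 at 1.53 Å at the reactant end of the path and C9-O8 at 1.36 Å at the product end of the path. At the saddle point, which carries a single imaginary frequency of 663i cm-1, the new bond appears as C9-O8 at 1.94 Å at the transition state. For this bond, the forecast of 1.90 Å for C9-O8 is 0.04 Å shorter than the calculated value and counts as a hit. The old bond is found as C9-C5 at 2.34 Å. The forecast of 2.05 Å for C9-C5 is 0.29 Å shorter than the calculated value.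

Lengths are one measure of a bond, bond orders another. A word on conventions: the charges are IAO charges and the bond orders are of Wiberg's kind, in the IAO basis, at B3LYP-D3(BJ)/def2-SVP. How far has each bond come? In the computed structure C9-O8 has made 27% of its change in bond order at the transition state, while C9-C5 has made 77% of its change in bond order. For the pair, the two forming and breaking bonds have made 52% of their change in bond order on average. On the place of the saddle point along the path, the blind forecast that the transition state would be central holds: the saddle point is central.

What remains is the height of the climb. You need the convention once: energies are given in electronic energy at ωB97M-V/def2-TZVP//B3LYP-D3(BJ)/def2-SVP in the gas phase, unless something else is named, and a barrier is counted from the minimum at the reactant end of the path. Between the two ends the calculation finds a reaction energy of 10.3 kcal/mol in electronic energy between the minima at the two ends of the path at ωB97M-V/def2-TZVP//B3LYP-D3(BJ)/def2-SVP in the gas phase. At this level the reaction is more uphill than the rough balance that the forecaster expected. Two other functionals were tried on the same geometries. One of them yields a barrier in electronic energy above the minimum at the reactant end of the path at B3LYP-D3(BJ)/def2-SVP in the gas phase that comes to 79.7 kcal/mol. The other yields a barrier in electronic energy above the minimum at the reactant end of the path at M06-2X/def2-TZVP//B3LYP-D3(BJ)/def2-SVP in the gas phase that comes to 80.9 kcal/mol. The reference method arrives at a barrier in electronic energy above the minimum at the reactant end of the path at ωB97M-V/def2-TZVP//B3LYP-D3(BJ)/def2-SVP in the gas phase that comes to 82.4 kcal/mol. Set against that number, the blind forecast of 42.0 kcal/mol for the barrier in electronic energy above the minimum at the reactant end of the path at ωB97M-V/def2-TZVP//B3LYP-D3(BJ)/def2-SVP in the gas phase lies 40.4 kcal/mol under the calculated value.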